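`COC(=O)C[C@:6]12O[C@H:9]([CH:7]=[CH:4]1)[C:3](C(F)(F)F)=[C:2]2C(F)(F)F>>COC(=O)C[c:6]1o[cH:9][cH:7][cH:4]1.FC(F)(F)[C:3]#[C:2]C(F)(F)F`

`FC(F)(F)[C:3]1=[C:2](C(F)(F)F)[C@@:6]2(c3ccc(Br)cc3)O[C@@H:9]1[CH:7]=[CH:4]2>>FC(F)(F)[C:3]#[C:2]C(F)(F)F.Brc1ccc(-[c:6]2o[cH:9][cH:7][cH:4]2)cc1`

Each of the two reactions drawn here, read from left to right, is a retro-Diels-Alder loss of an alkyne from a 7-oxanorbornadiene to a furan.

What stays the same in both reactions, for the (methoxycarbonyl)methyl member and the 4-bromophenyl member alike, is the bicyclic core. The bridgehead carbons C6 and C9 are joined through one oxygen atom and through two carbon-carbon double bonds, C4-C7 and C3-C2, each of which forms a two-carbon bridge. C2 and C3 each carry a trifluoromethyl group, and C9 carries a hydrogen. Two bonds break, C6-C2 and C9-C3, and no bond forms between atoms that were apart in the reactant. C3-C2 becomes a triple bond. In the furan as drawn, C6-C4 rises to a double bond, C7-C9 rises to a double bond, and C4-C7 drops to a single bond. The oxygen bridge stays on C6 and C9, and the furan ring runs through that oxygen, C6, C4, C7 and C9. The one group that differs sits on C6, a bridgehead and an atom that loses a bond. In the (methoxycarbonyl)methyl member, C6 carries a methylene carbon bonded to a methyl ester group. In the 4-bromophenyl member, C6 carries a benzene ring directly, with bromine in the para position. Each reaction gives two products: the same alkyne, with a trifluoromethyl group on C2 and on C3, and a furan that carries the member's group on C6 and hydrogen on C4, C7 and C9.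

The two barriers have one kind of zero: the reactant at its lowest located minimum; the kind of energy and the medium stay the same throughout: electronic energy, in the gas phase; at 1.0 kcal/mol or less a gap counts as too close to call; the energies at both levels rest on the geometries optimised at B3LYP-D3(BJ)/def2-SVP.

At B3LYP-D3(BJ)/def2-SVP the calculation gives 32.5 kcal/mol for the (methoxycarbonyl)methyl member and 28.4 kcal/mol for the 4-bromophenyl member; the 4-bromophenyl member's is the lower by 4.1 kcal/mol.

The barriers at B3LYP-D3(BJ)/def2-TZVP are 29.7 kcal/mol for the (methoxycarbonyl)methyl member and 26.1 kcal/mol for the 4-bromophenyl member, a gap of 3.6 kcal/mol with the 4-bromophenyl member as the lower.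

The (methoxycarbonyl)methyl member's barrier moves by -2.8 kcal/mol from B3LYP-D3(BJ)/def2-SVP to B3LYP-D3(BJ)/def2-TZVP, the 4-bromophenyl member's by -2.3 kcal/mol; the 4-bromophenyl member's barrier less the (methoxycarbonyl)methyl member's makes a gap of -4.1 kcal/mol before the change and of -3.6 kcal/mol after, a move of 0.5 kcal/mol.

For the 202 pairs counted in this class, which 157 reactions make up, 1.6 kcal/mol is the median size of a barrier's move and 0.2 kcal/mol that of a gap's; eight of ten gaps move by 0.4 kcal/mol or less; of the 95 pairs whose gap is called at B3LYP-D3(BJ)/def2-SVP, the order is kept at B3LYP-D3(BJ)/def2-TZVP by 87, turned round by none and too close to call for 8; this pair is one of those counted.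

As for a further pair of this class, the gap at B3LYP-D3(BJ)/def2-SVP carries over to B3LYP-D3(BJ)/def2-TZVP as it is, within 0.4 kcal/mol in eight cases of ten; a barrier by itself moves by 1.6 kcal/mol in the median, at least twice as far as a gap (0.2 kcal/mol); what is counted is how the change of level carries through a pair, not the error of either level.

With 0.5 kcal/mol, the move of this pair's gap lies beyond the 0.4 kcal/mol that eight of ten keep; the order of the two holds, with the 4-bromophenyl member the lower at B3LYP-D3(BJ)/def2-SVP as at B3LYP-D3(BJ)/def2-TZVP.

How often such an estimate holds was counted on some computed cases of the class; for further cases it may hold less often.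

With the geometries unchanged, a better level, ωB97M-V/def2-TZVP, gives barriers of 38.2 kcal/mol for the (methoxycarbonyl)methyl member and 35.6 kcal/mol for the 4-bromophenyl member.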